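At the reactant end of the path, before any bond has started to change, all the atoms of the step sit in one neutral molecule. The step as drawn is `C[Si](C)(C)CC[C@@:5]1([O:4]C)[N:6]=[N:8]1>>C[Si](C)(C)CC[C:5][O:4]C.[N:6]#[N:8]`. As drawn, from left to right, this step is a loss of dinitrogen from a diazirine to a carbene.

The reactant, `C[O:4][C:5]1(CC[Si](C)(C)C)[N:6]=[N:8]1`, holds a three-membered ring of one carbon and two nitrogen atoms. In the labelled structure the ring carbon is C5, and the two nitrogen atoms are N6 and N8. N6 and N8 are joined to one another by a double bond, and each is joined to C5 by a single bond; neither nitrogen atom carries any further group. C5 has four neighbours: N6, N8, the oxygen atom O4 and a carbon atom of a side chain. It bears no hydrogen atom. O4 belongs to a methoxy group, with C5 on one of its bonds and a methyl group on the other. The side chain runs from C5 through two methylene groups to a silicon atom that carries three methyl groups. This trimethylsilyl group stands on the methylene carbon one atom removed from C5.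

Two bonds break in this step, C5-N6 and C5-N8, and both of them start at C5. No bond forms between atoms that are apart in the reactant. N6-N8 stays in place: drawn as a double bond in the reactant, it is the triple bond of dinitrogen, `[N:6]#[N:8]`, at the product end. With C5-N6 and C5-N8 broken, the one molecule has become two, and N6 and N8 leave as a unit. The other product is the carbene `C[O:4][C:5]CC[Si](C)(C)C`. Its carbon C5 keeps two neighbours, O4 and the methylene carbon bonded to it. The carbene centre thus bears the methoxy group and the chain with the trimethylsilyl group at its end, each connected as in the reactant. Both molecules on the product side are uncharged as drawn, and the atoms on the two sides of the reaction are the same.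

How far a bond has come means the share that it has made of its change in Wiberg bond order between the path's two ends; energies are electronic, at B3LYP-D3(BJ)/def2-SVP, in the gas phase, counted from the minimum at the reactant end of the path. The barrier comes to 26.5 kcal/mol, the reaction energy to +0.3 kcal/mol. At the saddle point C5-N6 measures 1.70 Å (bond order 0.70) and C5-N8 measures 2.00 Å (bond order 0.54). There the two breaking bonds have come 35% of their way on the mean; in its class, 54 steps computed alike, the median is 37% and eight of ten lie between 31% and 42%: this step lies inside that span. Halved at the median of their reaction energies, +2.2 kcal/mol, these steps show a median of 35% at the saddle points of the half with the lower reaction energies and of 41% in the other half: in this class the bonds have come less far at the saddle points of the steps with the lower reaction energies; this step is of the half with the lower reaction energies. Three classes, computed alike and ordered by their median reaction energies, each with that median and, behind it, the median of how far the bonds have come at its saddle points: 359 steps of the kind a 1,3-dipolar cycloaddition of an azimine to an alkyne: -50.3 kcal/mol, 30%; 202 steps of the kind a 1,3-dipolar cycloaddition of an azimine to an alkene: -29.3 kcal/mol, 39%; this step's own class, 54 steps: +2.2 kcal/mol, 37%. On a next step of this step's class allow for 6 points to either side of the class's median: eight of ten or more of its steps lie within that; less far the lower that next step's reaction energy. B3LYP-D3(BJ)/def2-SVP puts this step's reaction energy too high: on the same geometries ωB97M-V/def2-TZVP gives -5.0 kcal/mol. In electronic energy the step is therefore downhill, not uphill. At ωB97M-V/def2-TZVP the median reaction energy for this step's class would be about -3 kcal/mol in place of +2.2 kcal/mol, so over half of the steps counted for it are downhill, not uphill.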